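In `[H]/N=C(\[CH:1]=[O:4])[CH:9](C)[C:7](=O)[OH:3]` the carbon C9 carries a methyl group, the carboxyl carbon C7 and the imine carbon. That same imine carbon bears the aldehyde group, whose carbon is C1 and whose oxygen is O4. The acid proton H3 sits on O3 of the carboxyl group. The products are `[H]/N=C1\[CH:1]([OH:4])[CH:9]1C` and `O=[C:7]=[O:3]`, and the whole step reads `[H]/N=C(\[CH:1]=[O:4])[CH:9](C)[C:7](=O)[OH:3]>>[H]/N=C1\[CH:1]([OH:4])[CH:9]1C.O=[C:7]=[O:3]`.

Setting the two sides against each other gives the bonds that must change. C9-C7 breaks, which frees the carboxyl group as carbon dioxide. O3-H3 breaks and O4-H3 forms, so the acid proton ends on the former aldehyde oxygen. C9-C1 forms; C9 and C1 are both joined to the imine carbon, so a three-membered carbon ring closes in the product, with the imine nitrogen outside it. C1-O4 drops to a single bond, and C7-O3 rises to a double bond. At the saddle point the reacting atoms C9, C7, O3, H3, O4 and C1 form a ring of six atoms.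

How high is the barrier of a step that cuts one carbon-carbon bond, makes another and moves a proton? And by how much does that number move when the energy is evaluated at another level on the same set of optimised structures? For all that comes next, the level is B3LYP-D3(BJ)/def2-SVP in the gas phase and the energies are given in electronic energy, unless something else is named; a barrier is counted from the minimum at the reactant end of the path.

For the climb to the saddle point the calculation gives a barrier in electronic energy above the minimum at the reactant end of the path at B3LYP-D3(BJ)/def2-SVP in the gas phase that comes to 60.1 kcal/mol. The next level on these structures yields a barrier in electronic energy above the minimum at the reactant end of the path at B3LYP/def2-SVP//B3LYP-D3(BJ)/def2-SVP in the gas phase that comes to 60.3 kcal/mol. The third level yields a barrier in electronic energy above the minimum at the reactant end of the path at M06-2X/def2-TZVP//B3LYP-D3(BJ)/def2-SVP in the gas phase that comes to 62.0 kcal/mol.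

The reaction energies are taken in the same order of levels. At the geometry's own level the calculation gives a 21.2 kcal/mol reaction energy in electronic energy between the minima at the two ends of the path at B3LYP-D3(BJ)/def2-SVP in the gas phase. Next comes a 19.1 kcal/mol reaction energy in electronic energy between the minima at the two ends of the path at B3LYP/def2-SVP//B3LYP-D3(BJ)/def2-SVP in the gas phase. The third entry is a 16.9 kcal/mol reaction energy in electronic energy between the minima at the two ends of the path at M06-2X/def2-TZVP//B3LYP-D3(BJ)/def2-SVP in the gas phase.

There remain the shifts of the barrier against the geometry's own level. According to the calculation, going from B3LYP-D3(BJ)/def2-SVP to B3LYP/def2-SVP//B3LYP-D3(BJ)/def2-SVP, in electronic energy in the gas phase, moves the barrier, counted from the minimum at the reactant end of the path, by 0.2 kcal/mol, which counts as about the same. For the other level, going from B3LYP-D3(BJ)/def2-SVP to M06-2X/def2-TZVP//B3LYP-D3(BJ)/def2-SVP, in electronic energy in the gas phase, raises the barrier, counted from the minimum at the reactant end of the path, by 2.0 kcal/mol.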